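I look at the drawing: `NC(=O)[C:2](/[CH:1]=[CH:7]/CCC[CH:3]=[CH2:5])=[CH2:6]>>NC(=O)[C:2]1=[CH:1][C@@H:7]2CCC[C@H:3]2[CH2:5][CH2:6]1`. The carboxamide group sits on C2. C2 also carries the methylene end C6. C1 joins C2 to C7. C7 holds a three-carbon chain that runs to C3, and C3 is doubly bonded to the methylene end C5. So the open chain has two conjugated double bonds and one terminal double bond.

Now the changes. C7-C3 forms. C6-C5 forms. C1-C2 rises to a double bond. C7-C1 drops to a single bond. C2-C6 drops to a single bond. C3-C5 drops to a single bond. The product has a six-membered ring fused to a five-membered ring.

The step drawn here, read from left to right, is an intramolecular Diels-Alder reaction.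

What barrier comes from these structures? The forecaster reasoned that the carboxamide group would give no electronic push. The forecaster reasoned that the plain terminal alkene would add none either. It expected the tether to supply the help. The forecaster thought the short tether would add a cost of its own. The forecaster judged that the trans fusion would add little further. It expected a thermally demanding barrier, mid-window for unactivated partners.

The energy of the whole step comes later. The forecaster reasoned that turning two pi bonds into two new single bonds would be strongly downhill. It expected the new ring, the trans fusion and the lost diene conjugation to take some of that back.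

I need numbers now, so I fix my terms: energies are given in electronic energy at ωB97M-V/def2-TZVP//B3LYP-D3(BJ)/def2-SVP in the gas phase and a barrier is counted from the reactant at its lowest located minimum, unless something else is named. The calculation arrives at a barrier that comes to 24.3 kcal/mol in electronic energy above the reactant at its lowest located minimum at ωB97M-V/def2-TZVP//B3LYP-D3(BJ)/def2-SVP in the gas phase. The blind forecast of 27.0 kcal/mol for the barrier in electronic energy above the reactant at its lowest located minimum at ωB97M-V/def2-TZVP//B3LYP-D3(BJ)/def2-SVP in the gas phase came out 2.7 kcal/mol too high.

I check the starting point next. The reactant end of the path gives a second zero. From it comes a barrier that comes to 22.5 kcal/mol in electronic energy above the minimum at the reactant end of the path at ωB97M-V/def2-TZVP//B3LYP-D3(BJ)/def2-SVP in the gas phase.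

I keep the geometries and change the level. On the geometries optimised at B3LYP-D3(BJ)/def2-SVP, the saddle point's and those of the minima on both sides, the barrier in electronic energy above the reactant at its lowest located minimum in the gas phase comes to 19.5 kcal/mol at B3LYP-D3(BJ)/def2-SVP, 25.1 kcal/mol at B3LYP/6-31G(d), 21.3 kcal/mol at M06-2X/6-31G(d), 18.7 kcal/mol at PBE0-D3(BJ)/def2-TZVP and 24.3 kcal/mol at ωB97M-V/def2-TZVP. I take the shifts one at a time. First comparison: from B3LYP-D3(BJ)/def2-SVP to B3LYP/6-31G(d)//B3LYP-D3(BJ)/def2-SVP the barrier, counted from the reactant at its lowest located minimum, rises by 5.6 kcal/mol; both barriers are in electronic energy in the gas phase. Second comparison: from B3LYP-D3(BJ)/def2-SVP to M06-2X/6-31G(d)//B3LYP-D3(BJ)/def2-SVP the barrier, counted from the reactant at its lowest located minimum, rises by 1.8 kcal/mol; both barriers are in electronic energy in the gas phase. Third comparison: from B3LYP-D3(BJ)/def2-SVP to PBE0-D3(BJ)/def2-TZVP//B3LYP-D3(BJ)/def2-SVP the barrier, counted from the reactant at its lowest located minimum, moves by 0.8 kcal/mol: the two values count as about the same; both barriers are in electronic energy in the gas phase.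

Where does the step lead? The path has a reaction energy of -39.8 kcal/mol in electronic energy between the minima at the two ends of the path at ωB97M-V/def2-TZVP//B3LYP-D3(BJ)/def2-SVP in the gas phase. It also has a reaction energy of -37.0 kcal/mol in electronic energy between the minima at the two ends of the path at B3LYP-D3(BJ)/def2-SVP in the gas phase. The step has a reaction energy of -38.2 kcal/mol in electronic energy between the reactant and the product, each at its lowest located minimum at ωB97M-V/def2-TZVP//B3LYP-D3(BJ)/def2-SVP in the gas phase. The blind forecast of -38.0 kcal/mol for the reaction energy in electronic energy between the reactant and the product, each at its lowest located minimum at ωB97M-V/def2-TZVP//B3LYP-D3(BJ)/def2-SVP in the gas phase came out 0.2 kcal/mol too high, which counts as a hit.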